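`C=[C:5]1[C:6](=O)[CH:1]1[OH:3]`

Which of the bonds C6-O3, C6-C5, C1-O3 and C1-C5 are made or broken in `C=[C:5]1[C:6](=O)[CH:1]1[OH:3]>>C=[C:5]=[CH:1][C:6](=O)[OH:3]`, and what barrier do two calculations on one set of geometries give this step? A carbon-oxygen bond forms, a carbon-carbon bond breaks, a carbon-oxygen bond breaks and a carbon-carbon single bond becomes a double bond: this step and the other members of its class, steps that start from one molecule, taken from two public data sets and computed anew, share this pattern of bonds. The sorting looks at the changing bonds and at which of them share an atom, at nothing beyond in the molecule; the members hold up to 10 non-hydrogen atoms. The reactant `C=[C:5]1[C:6](=O)[CH:1]1[OH:3]` is a cyclopropanone whose three-membered ring holds C5, C6 and C1. C6 is the carbonyl carbon of the ring and carries a doubly bonded oxygen that bears no label. C5 carries an exocyclic methylene group through a double bond. C1 carries one hydrogen and the hydroxyl group, whose oxygen is O3. C6-O3 forms between the hydroxyl oxygen and the carbonyl carbon, and C1-O3 breaks. C6-C5 breaks, which opens the ring, and C1-C5 rises to a double bond. At the saddle point the reacting atoms form a ring of four atoms: C6, O3, C1 and C5. The product `C=[C:5]=[CH:1][C:6](=O)[OH:3]` is an allene with a carboxylic acid group: C5 now stands between two double bonds, one to the methylene carbon and one to C1, C1 bears its hydrogen and C6, and C6 bears the carbonyl oxygen and the hydroxyl group. Geometries from B3LYP-D3(BJ)/def2-SVP; on them electronic energies in the gas phase, barriers from the minimum at the reactant end of the path. 54.4 kcal/mol at B3LYP/def2-SVP, 54.3 kcal/mol at B3LYP-D3(BJ)/def2-SVP: this step's barrier moves by -0.1 kcal/mol between the two. The 343 steps of its class computed alike show -0.1 kcal/mol in the median for that change, eight of ten between -0.8 kcal/mol and +0.4 kcal/mol: this step lies inside that span. The class's median move is small, -0.1 kcal/mol, so it is the allowance that counts; for a next step computed alike expect the barrier at B3LYP-D3(BJ)/def2-SVP within 0.7 kcal/mol of its barrier at B3LYP/def2-SVP plus the class's median: the sum lay that near in eight of ten or more of the steps counted. This step's own barriers, 54.4 kcal/mol at B3LYP/def2-SVP and 54.3 kcal/mol at B3LYP-D3(BJ)/def2-SVP, differ by 0.1 kcal/mol; once the median is added the distance is 0.0 kcal/mol (the sum: 54.3 kcal/mol): within the allowance. This step is one of the 343 steps counted.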